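Bonds to make and break in `C[Si](C)(C)[C:2]([CH2:8][SiH:5](C)C)=[O:6]>>C[Si](C)(C)[C:2](=[CH2:8])[O:6][SiH:5](C)C`: Si5-O6 forms, Si5-C8 breaks. The step drawn here, read from left to right, is a 1,3-shift of a silyl group from carbon to oxygen.

Read the left side atom by atom. C2 carries a trimethylsilyl group, a double bond to O6 and a single bond to the methylene carbon C8. C8 holds Si5, and Si5 bears two methyl groups and one hydrogen. Now the right side. O6 is bonded to both C2 and Si5, C8 is a terminal methylene, and C2 still carries the trimethylsilyl group. Si5 keeps its two methyl groups and its hydrogen. So Si5 changes its neighbour, from C8 to O6, and those two atoms are both bonded to C2. The drawing moves the double bond as well: C2-O6 drops to a single bond, and C8-C2 rises to a double bond. The silicon of the trimethylsilyl group is a spectator in the drawing: none of its bonds change.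

Conventions: unless something else is named, an energy here is an electronic energy at B3LYP-D3(BJ)/def2-SVP in the gas phase, and a barrier is counted from the minimum at the reactant end of the path. For the bonds, bond orders are Wiberg bond orders in the IAO basis and charges are IAO charges.

Keep an eye on Si5 and its two neighbours, C8 and O6. How do Si5-O6 and Si5-C8 stand at a point on the way up? In the calculation, at 25% of the stretch of the path in which the bonds change the electronic energy at B3LYP-D3(BJ)/def2-SVP in the gas phase is 22.4 kcal/mol above the minimum at the reactant end of the path, with Si5-O6 at 2.22 Å (bond order 0.19), Si5-C8 at 2.02 Å (0.73).

Where does the transition state lie? On the computed path, the transition state lies at 55% of the stretch of the path in which the bonds change. How much of the change in Si5-O6 and Si5-C8 is made by there? The two forming and breaking bonds have made 54% of their change in bond order at the transition state, on average: by that measure (under 40% early, over 60% late) it is central; where it lies on the way, in per cent of the stretch, is another measure. How high does the transition state stand? The calculation gives a barrier in electronic energy above the minimum at the reactant end of the path at B3LYP-D3(BJ)/def2-SVP in the gas phase that comes to 32.9 kcal/mol. Right beside it goes a barrier in electronic energy above the minimum at the reactant end of the path at ωB97M-V/def2-TZVP//B3LYP-D3(BJ)/def2-SVP in the gas phase that comes to 29.0 kcal/mol. Along the path the bonds change in one stage.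

Back to Si5-O6 and Si5-C8 for the next point. What do these two bonds look like there? Here at 75% of the stretch of the path in which the bonds change the electronic energy at B3LYP-D3(BJ)/def2-SVP in the gas phase is 26.5 kcal/mol above the minimum at the reactant end of the path, with Si5-O6 at 1.85 Å (bond order 0.59), Si5-C8 at 2.48 Å (0.15). The point at 75% of that stretch is not the path's end: its energy stands 37.8 kcal/mol above the minimum at the product end of the path. For the whole step, the calculation arrives at a reaction energy of -11.3 kcal/mol in electronic energy between the minima at the two ends of the path at B3LYP-D3(BJ)/def2-SVP in the gas phase.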